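`CC(=O)[CH2:1][C@@H:5](C(F)(F)F)[O:6][C:2](C)=[O:8]`

C1 is a methylene carbon that bears H1 and an acetyl group. C5, its neighbour, carries the trifluoromethyl group and the ester oxygen O6. O6 is joined to C2, and C2 bears the carbonyl oxygen O8. The step as drawn is `CC(=O)[CH2:1][C@@H:5](C(F)(F)F)[O:6][C:2](C)=[O:8]>>CC(=O)/[CH:1]=[CH:5]\C(F)(F)F.C[C:2](=[O:6])[OH:8]`. As drawn, from left to right, this step is an ester pyrolysis (syn elimination of an acid from a carboxylic or carbonic ester).

H1-O8 forms, H1-C1 breaks and C5-O6 breaks. C1-C5 rises to a double bond, O6-C2 rises to a double bond and C2-O8 drops to a single bond, so the ester group leaves as acetic acid. At the transition state the reacting atoms H1, C1, C5, O6, C2 and O8 form a ring of six atoms.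

The forecaster reasoned that the ketone on C1 would make H1 acidic and would stabilise negative character on C1, which should lower the barrier. The forecaster argued that the trifluoromethyl group on C5 would make cleavage of C5-O6 reluctant, which should push the barrier the other way. On balance it judged that the barrier would be moderated downward by the acidic H1. The forecaster thought that H1 would transfer more readily than C5-O6 would break. It expected H1-C1 to change before H1-O8, with C5-O6 lagging. The transition state was expected to sit central overall, and the path should run in one stage with no intermediate.

For the path itself, by bond order is meant the Wiberg bond order in the IAO basis, by charge the IAO charge. Here the level is B3LYP-D3(BJ)/def2-SVP in the gas phase, energies are told in electronic energy and a barrier is measured from the minimum at the reactant end of the path, save where something else is named. The atoms to look at are H1, between C1 and O8, and C5 with O6. At 24% of the stretch of the path in which the bonds change, the electronic energy at B3LYP-D3(BJ)/def2-SVP in the gas phase is 31.8 kcal/mol above the minimum at the reactant end of the path, with H1-O8 at 1.46 Å (bond order 0.19), H1-C1 at 1.20 Å (0.65), C5-O6 at 1.62 Å (0.79).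

Where does the transition state lie? The transition state is reached at 41% of the stretch of the path in which the bonds change. Now the balance of the three bonds there. The blind forecast that the transition state would be central does not hold: at the transition state the three forming and breaking bonds stand, on average, at 64% of their change in bond order; under 40% counts as early and over 60% as late, so it is late; the per cent of the stretch measures something else, the place on the way.

How high does it stand? The calculation gives a barrier of 48.0 kcal/mol at ωB97M-V/def2-TZVP//B3LYP-D3(BJ)/def2-SVP in the gas phase, in electronic energy, above the minimum at the reactant end of the path. The path's own energies give a barrier of 44.8 kcal/mol at B3LYP-D3(BJ)/def2-SVP in the gas phase, in electronic energy, above the minimum at the reactant end of the path. The blind forecast of 38.0 kcal/mol for the barrier in electronic energy above the minimum at the reactant end of the path at B3LYP-D3(BJ)/def2-SVP in the gas phase came out 6.8 kcal/mol too low.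

Do the bonds change together or one after the other? H1-C1 is half changed at 30% of the stretch of the path in which the bonds change; H1-O8 is half changed at 32% of that stretch; C5-O6 is half changed at 46% of that stretch. The blind forecast that H1-C1 would change before H1-O8 along the path stays open: the calculation does not settle it. At the transition state, H1-C1 is further along than C5-O6, and at the transition state, H1-O8 is further along than C5-O6. The blind forecast that the path would run in one stage holds: the path runs in one stage.

Now C5-O6 and H1-O8 once more. At 98% of the stretch of the path in which the bonds change, the electronic energy at B3LYP-D3(BJ)/def2-SVP in the gas phase is 30.4 kcal/mol above the minimum at the reactant end of the path, with H1-O8 at 0.97 Å (bond order 0.80), H1-C1 at 2.08 Å (0.03), C5-O6 at 2.25 Å (0.09). The path goes on beyond the point at 98% of that stretch: the energy there is still 13.6 kcal/mol above the minimum at the product end of the path. The step has a 16.8 kcal/mol reaction energy at B3LYP-D3(BJ)/def2-SVP in the gas phase, in electronic energy, between the minima at the two ends of the path.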